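`C/[N:3]=[C:2](\C1CC1)[N-:9][N+:6]#[C:4]c1cccnc1`

Let me look at what hangs on the reacting atoms. N3 carries a methyl group and a double bond to C2. C2 carries a cyclopropyl ring and is joined to N9. N9 bears the formal negative charge and N6 the formal positive one. N6 is triply bonded to C4, and C4 carries a pyridine ring. Here is the step as drawn: `C/[N:3]=[C:2](\C1CC1)[N-:9][N+:6]#[C:4]c1cccnc1>>C[n:3]1[c:2](C2CC2)[n:9][n:6][c:4]1-c1cccnc1`. N3 and C4 stand at the two ends of the chain. One bond forms, C4-N3, so a ring closes. The product holds a five-membered ring and carries no formal charges. As drawn, from left to right, this step is a ring closure of an N-imidoyl nitrile imine to a 4H-1,2,4-triazole.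

The saddle point and the minima on both sides were optimised at B3LYP-D3(BJ)/def2-SVP, in the gas phase. Every other level is a single point on those geometries. I have three questions. How high is the barrier at the geometry's own level? What do the other levels give for this same saddle point? How far does each number lie from the geometry's own? I take them in turn. Unless the sentence names something else, read every energy as electronic energy at B3LYP-D3(BJ)/def2-SVP in the gas phase and every barrier as measured from the reactant at its lowest located minimum.

I start at home, where the calculation gives a 4.2 kcal/mol barrier above the reactant at its lowest located minimum, in electronic energy at B3LYP-D3(BJ)/def2-SVP in the gas phase. I remove the dispersion term and get a 5.6 kcal/mol barrier above the reactant at its lowest located minimum, in electronic energy at B3LYP/def2-SVP//B3LYP-D3(BJ)/def2-SVP in the gas phase. Changing the basis set brings a 4.8 kcal/mol barrier above the reactant at its lowest located minimum, in electronic energy at B3LYP/6-31G(d)//B3LYP-D3(BJ)/def2-SVP in the gas phase. I move on to the next functional and find a 5.4 kcal/mol barrier above the reactant at its lowest located minimum, in electronic energy at M06-2X/6-31G(d)//B3LYP-D3(BJ)/def2-SVP in the gas phase. Changing its basis set brings a 6.3 kcal/mol barrier above the reactant at its lowest located minimum, in electronic energy at M06-2X/def2-TZVP//B3LYP-D3(BJ)/def2-SVP in the gas phase. The last single point has a 4.6 kcal/mol barrier above the reactant at its lowest located minimum, in electronic energy at ωB97X-D/def2-SVP//B3LYP-D3(BJ)/def2-SVP in the gas phase.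

Now the other end of the path. Where does the product lie at each level? I begin again at home, with a reaction energy of -55.5 kcal/mol between the reactant and the product, each at its lowest located minimum, in electronic energy at B3LYP-D3(BJ)/def2-SVP in the gas phase. Next I note a reaction energy of -52.7 kcal/mol between the reactant and the product, each at its lowest located minimum, in electronic energy at B3LYP/def2-SVP//B3LYP-D3(BJ)/def2-SVP in the gas phase. Then comes a reaction energy of -54.9 kcal/mol between the reactant and the product, each at its lowest located minimum, in electronic energy at B3LYP/6-31G(d)//B3LYP-D3(BJ)/def2-SVP in the gas phase. After that I have a reaction energy of -63.3 kcal/mol between the reactant and the product, each at its lowest located minimum, in electronic energy at M06-2X/6-31G(d)//B3LYP-D3(BJ)/def2-SVP in the gas phase. The next single point yields a reaction energy of -60.0 kcal/mol between the reactant and the product, each at its lowest located minimum, in electronic energy at M06-2X/def2-TZVP//B3LYP-D3(BJ)/def2-SVP in the gas phase. The last one holds a reaction energy of -64.0 kcal/mol between the reactant and the product, each at its lowest located minimum, in electronic energy at ωB97X-D/def2-SVP//B3LYP-D3(BJ)/def2-SVP in the gas phase.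

Back to the barrier, and to the third question. How far does each level lie from the geometry's own? I take the dispersion term on its own. At B3LYP-D3(BJ)/def2-SVP, in electronic energy, the D3(BJ) dispersion term lowers the barrier, counted from the reactant at its lowest located minimum, by 1.4 kcal/mol. Now the single points, in the same order. For the first of them, going from B3LYP-D3(BJ)/def2-SVP to B3LYP/6-31G(d)//B3LYP-D3(BJ)/def2-SVP, in electronic energy in the gas phase, moves the barrier, counted from the reactant at its lowest located minimum, by 0.6 kcal/mol: the two values count as about the same. Then, going from B3LYP-D3(BJ)/def2-SVP to M06-2X/6-31G(d)//B3LYP-D3(BJ)/def2-SVP, in electronic energy in the gas phase, raises the barrier, counted from the reactant at its lowest located minimum, by 1.2 kcal/mol. Next, going from B3LYP-D3(BJ)/def2-SVP to M06-2X/def2-TZVP//B3LYP-D3(BJ)/def2-SVP, in electronic energy in the gas phase, raises the barrier, counted from the reactant at its lowest located minimum, by 2.1 kcal/mol. That leaves one, and here going from B3LYP-D3(BJ)/def2-SVP to ωB97X-D/def2-SVP//B3LYP-D3(BJ)/def2-SVP, in electronic energy in the gas phase, moves the barrier, counted from the reactant at its lowest located minimum, by 0.4 kcal/mol: the two values count as about the same.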